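`CCOc1cccc[c:4]1[O:6][C:5](C)=[S:8]>>CCOc1cccc[c:4]1[S:8][C:5](C)=[O:6]`

`C[C:5](=[S:8])[O:6][c:4]1ccccc1Oc1ccccc1>>C[C:5]([S:8][c:4]1ccccc1Oc1ccccc1)=[O:6]`

Read from left to right, both reactions drawn here are of one class: each is a 1,3 shift of an aryl group from oxygen to sulfur in O-aryl thiono compounds.

Same in both: a benzene ring whose carbon C4 carries O6, with O6 bonded to C5, and C5 carrying a methyl group and a double bond to S8. Each reactant is an aryl thiono ester of acetic acid. The bond changes are also shared by the ethoxy member and the phenoxy member: C4-S8 forms and C4-O6 breaks, so the ring carbon C4 trades its oxygen for sulfur. O6-C5 rises to a double bond, and C5-S8 drops to a single bond. C5 keeps its methyl group.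

Now the one change. The ring carbon next to C4 carries an ether oxygen, and that oxygen is the start of the varied group. In the ethoxy member it bears an ethyl group; in the phenoxy member it bears a second benzene ring. The varied group stands on none of C4, O6, C5 or S8, but its ring carbon is a direct neighbour of C4, the atom that gains one bond and loses another. The other ring positions carry plain hydrogens in both molecules.

The products are aryl thioesters of acetic acid: S8 links C4 to C5, and O6 is the carbonyl oxygen. The ethoxy or phenoxy group is untouched, still next to C4.

No lower barrier is named where the two lie within 1.0 kcal/mol; the energies at both levels rest on the geometries optimised at B3LYP-D3(BJ)/def2-SVP; a barrier means, for both members, the height above the reactant at its lowest located minimum; every barrier below is an electronic energy in the gas phase.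

At B3LYP/def2-SVP one finds a barrier of 44.5 kcal/mol for the ethoxy member and of 42.2 kcal/mol for the phenoxy member; the gap is 2.3 kcal/mol, and the lower barrier is the phenoxy member's.

For the ethoxy member the barrier at B3LYP-D3(BJ)/def2-SVP is 44.1 kcal/mol, for the phenoxy member it is 41.9 kcal/mol: the phenoxy member has the lower barrier, by 2.2 kcal/mol.

The ethoxy member's barrier moves by -0.4 kcal/mol from B3LYP/def2-SVP to B3LYP-D3(BJ)/def2-SVP, the phenoxy member's by -0.3 kcal/mol: the gap (the phenoxy member's barrier less the ethoxy member's) goes from -2.3 kcal/mol to -2.2 kcal/mol and so moves by 0.1 kcal/mol.

Among 160 counted pairs that 145 reactions of the class form, 0.3 kcal/mol is the median size of a barrier's move and 0.1 kcal/mol that of a gap's; eight of ten gaps move by 0.5 kcal/mol or less; of the 48 pairs with a called gap at B3LYP/def2-SVP the order is the same at B3LYP-D3(BJ)/def2-SVP for 39, the other way round for none and too close to call for 9; this pair is one of those counted.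

For a further pair of this class, the gap at B3LYP-D3(BJ)/def2-SVP is estimated as the gap at B3LYP/def2-SVP, plus or minus 0.5 kcal/mol in eight cases of ten; a single barrier is another matter: its median move, 0.3 kcal/mol, is at least twice the gap's, 0.1 kcal/mol; these numbers are on the change of level alone, not on how true either level is.

This pair's gap moves by 0.1 kcal/mol, within the allowance of 0.5 kcal/mol; the phenoxy member has the lower barrier at B3LYP/def2-SVP and at B3LYP-D3(BJ)/def2-SVP alike: the order holds.

How often such an estimate holds was counted on some computed cases of the class; for further cases it may hold less often.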